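Let us start with what is drawn on the board. The reactant is `CC(=O)C(O)(O)C(C)C`, and with the reacting atoms marked it reads `C[C:7](=O)[C:2](O)(O)[CH:3](C)C`. C7 is a ketone carbon: it carries a methyl group and a doubly bonded oxygen, and it is joined to C2. C2 bears two hydroxyl groups and sits between C7 and C3. C3 holds two methyl groups and the hydrogen H3. The products are `C[C:3](C)=[C:2](O)O` and `C[CH:7]=O`, so we can read off what has to happen. C3-H3 breaks. C7-H3 forms. C2-C7 breaks. C2-C3 rises to a double bond. The reacting atoms H3, C3, C2 and C7 close a ring of four atoms at the transition state.

Before we look at any number, we retell what a forecaster made of these structures alone. The forecaster reasoned that a four-membered arrangement for a hydrogen shift is costly. It reasoned that the two hydroxyl groups on C2 would help the developing double bond, and that the two methyl groups on C3 would help positive character left there. The forecaster pictured H3 leaving C3 like a hydride toward a carbonyl carbon that should accept it readily. It reasoned that the carbon-carbon cleavage would become worthwhile only once the hydrogen had moved, so it expected hydrogen motion and then rupture, in two stages under a single barrier. C3-H3 was expected to change before C7-H3. The forecaster thought that forming and breaking would both be partial at the top, so the transition state should be central. Weighing ring cost against substituent help, the forecaster guessed its barrier.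

Now we walk the path. Two conventions go on the side of the board: unless something else is named, an energy here is an electronic energy at B3LYP-D3(BJ)/def2-SVP in the gas phase, and a barrier is counted from the minimum at the reactant end of the path, and bond orders are Wiberg bond orders in the IAO basis and charges are IAO charges.

Our opening stop is on the reactant side, and there we watch where H3 stands between its two carbons and what C2-C7 is doing: at 23% of the stretch of the path in which the bonds change the electronic energy at B3LYP-D3(BJ)/def2-SVP in the gas phase is 51.9 kcal/mol above the minimum at the reactant end of the path, with C7-H3 at 1.49 Å (bond order 0.24), C3-H3 at 1.26 Å (0.66), C2-C7 at 1.58 Å (0.85).

Where is the top? In the calculation, the transition state lies at 41% of the stretch of the path in which the bonds change. The climb to it comes out as a barrier of 66.4 kcal/mol in electronic energy above the minimum at the reactant end of the path at B3LYP-D3(BJ)/def2-SVP in the gas phase. On the same geometries the second method gives a barrier of 70.6 kcal/mol in electronic energy above the minimum at the reactant end of the path at ωB97M-V/def2-TZVP//B3LYP-D3(BJ)/def2-SVP in the gas phase. On the height, then, the blind forecast of 58.0 kcal/mol for the barrier in electronic energy above the minimum at the reactant end of the path at B3LYP-D3(BJ)/def2-SVP in the gas phase was 8.4 kcal/mol too low. The blind forecast that the transition state would be central holds: judged by how far the bond changes have come, the transition state is central.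

Next we ask about the sequence of the three bonds. For the hydrogen and the carbon-carbon bond, along the path C3-H3 changes before C2-C7, and likewise along the path C7-H3 changes before C2-C7. Between the two bonds to H3, the blind forecast that C3-H3 would change before C7-H3 along the path stays open: the calculation does not settle it. Regarding the number of stages, the forecast that the path would run in two stages does not hold: along the path the bonds change in one stage.

What remains is the product end. There we look at whether H3 has settled on C7 and at what is left between C2 and C7: at 98% of the stretch of the path in which the bonds change the electronic energy at B3LYP-D3(BJ)/def2-SVP in the gas phase is 33.0 kcal/mol above the minimum at the reactant end of the path, with C7-H3 at 1.11 Å (bond order 0.90), C3-H3 at 2.25 Å (0.00), C2-C7 at 2.23 Å (0.16).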